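I start with what the forecaster could see and what it could not. It had the two structures, the bonds that change, the level, the medium and the question. It had no number from the calculation. I take the same view and read the drawing.

The reaction as drawn is `C/[CH:8]=[CH:6]/Cl.O=[N+]([O-])c1cccc([C:4](=[O:3])[O:5][OH:1])c1>>C[C@@H:8]1[C@@H:6](Cl)[O:1]1.O=[N+]([O-])c1cccc([C:4]([OH:3])=[O:5])c1`.

As drawn, from left to right, this step is an epoxidation of an alkene by a peracid (the Prilezhaev reaction).

Partner A is `C/[CH:8]=[CH:6]/Cl`, which bears C6 and C8, and partner B is `[O:3]=[C:4]([O:5][OH:1])c1cccc([N+](=O)[O-])c1`, which bears O1, O3, C4, O5 and H1.

I read partner A. C8 carries the methyl group, C6 carries the chlorine, and the two are joined by a double bond. Now partner B. C4 is double-bonded to O3 and single-bonded to O5. O5 is joined to O1, and O1 carries H1. A nitro group sits on the benzene ring. What must change is plain from the two sides. C8-O1 and C6-O1 form. O1-O5 breaks. O1-H1 breaks and H1-O3 forms. C8-C6 drops to a single bond. O5-C4 rises to a double bond and C4-O3 drops to a single bond. That settles the drawing, and I move on.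

Now the forecaster's reasoning. The forecaster judged that the methyl on C8 would donate some electron density. The forecaster reasoned that the chlorine on C6 would withdraw inductively. It reasoned that the double bond would then be a poorer nucleophile. It expected the barrier to sit above that of a plain alkyl-substituted alkene. The forecaster argued that the nitro group would make O1 more electrophilic. It thought that the same group would weaken O1-O5 and pull the barrier back down. The forecaster concluded that a balance of these effects should fix the barrier above the complex.

Then the saddle point. The forecaster expected O1-H1 to be stretched only slightly from its normal length. It expected H1 to have approached O3 and still be unbonded to it. It expected the oxygen transfer and the cleavage of O1-O5 to be a good way along. The proton should by then have hardly moved. The forecaster thought that the deactivated alkene would push the saddle toward the product side. The forecaster concluded that the transition state should be central.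

Now I turn to the calculation. For the energies, the level is ωB97M-V/def2-TZVP//B3LYP-D3(BJ)/def2-SVP in the gas phase, the energies are given in enthalpy and a barrier is counted from the complex of the two partners, unless something else is named. The path runs in one stage. I want the two ends of the path. The calculation gives a reaction energy that comes to -58.1 kcal/mol in enthalpy between the minima at the two ends of the path at ωB97M-V/def2-TZVP//B3LYP-D3(BJ)/def2-SVP in the gas phase.

How do the orbitals of the two partners line up? The gap from the HOMO of partner A to the LUMO of partner B at B3LYP-D3(BJ)/def2-SVP, 3.8 eV, is smaller than the gap from the HOMO of partner B to the LUMO of partner A at B3LYP-D3(BJ)/def2-SVP, 8.1 eV.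

How is the cost of reaching the saddle point split between the partners? The electronic distortion energy of partner A at B3LYP-D3(BJ)/def2-SVP in the gas phase, 2.3 kcal/mol, is smaller than that of partner B, 27.2 kcal/mol.

Now the barrier in enthalpy, across the methods. One set of structures, the saddle point and the minima on both sides as optimised at B3LYP-D3(BJ)/def2-SVP, gives a barrier in enthalpy above the complex of the two partners in the gas phase of 15.7 kcal/mol at B3LYP-D3(BJ)/def2-SVP, 18.7 kcal/mol at PBE0-D3(BJ)/def2-TZVP, 25.0 kcal/mol at ωB97X-D/def2-SVP, 24.9 kcal/mol at ωB97X-D/def2-TZVP and 25.4 kcal/mol at ωB97M-V/def2-TZVP. The blind forecast of 18.0 kcal/mol for the barrier in enthalpy above the complex of the two partners at ωB97M-V/def2-TZVP//B3LYP-D3(BJ)/def2-SVP in the gas phase was 7.4 kcal/mol too low.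

I go to the geometry, and I begin with the migrating hydrogen. The optimised structure has H1-O3 measuring 1.65 Å at the transition state. The forecast of 1.60 Å for H1-O3 was 0.05 Å too short, which counts as a hit. The bond that holds this hydrogen on O1 shows O1-H1 measuring 0.99 Å at the reactant end of the path, then O1-H1 measuring 1.01 Å at the transition state. The forecast of 1.02 Å for O1-H1 was 0.01 Å too long, which counts as a hit.

I look at the oxygen next. The bond to be cleaved shows O1-O5 measuring 1.42 Å at the reactant end of the path, then O1-O5 measuring 1.84 Å at the transition state. Now the two contacts to the alkene carbons. C8-O1 at the transition state, 1.98 Å, is shorter than C6-O1, 2.19 Å.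

Lengths alone leave me short of a scale, so I fix one. The charges are IAO charges and the bond orders are of Wiberg's kind, in the IAO basis, at B3LYP-D3(BJ)/def2-SVP.

I go through the bonds one at a time. On the carbon side, C8-O1 has covered 39% of the way to its product bond order at the transition state, and C6-O1 has covered 26% of the way to its product bond order. On the oxygen side, O1-O5 has covered 48% of the way to its product bond order. For the hydrogen, H1-O3 has covered 14% of the way to its product bond order, and O1-H1 has covered 10% of the way to its product bond order. Between the partners, partner A has given up 0.35 e of charge at the transition state, and partner B has taken up 0.35 e of charge at the transition state. Over the whole set, the several forming and breaking bonds have made 27% of their change in bond order on average at the transition state.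

As to the look of the saddle point, the blind forecast that the transition state would be central does not hold: this is an early transition state.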